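Student: In `[H]/[N:5]=[CH:1]/[CH:9](C)[C:2]#N.[OH2:7]>>C[CH:9]([OH:7])[CH:1]([C:2]#N)[NH2:5]`, which bonds change, and how high is the hill?

Tutor: Begin with what is drawn. The first reactant is `[H]/[N:5]=[CH:1]/[CH:9](C)[C:2]#N`. C1 is the imine carbon, doubly bonded to N5, and N5 bears one hydrogen. Next to C1 sits C9, which carries a methyl group, a hydrogen and the cyano group whose carbon is C2. The second reactant is water, `[OH2:7]`, with O7 bonded to H7. The product, `C[CH:9]([OH:7])[CH:1]([C:2]#N)[NH2:5]`, is one molecule: there C9 bears the hydroxyl oxygen O7, C1 bears the cyano carbon C2, and N5 is an amino nitrogen that has taken up H7.

Setting the two drawings side by side gives the list. C1-C2 forms, C9-O7 forms and N5-H7 forms. C9-C2 breaks and O7-H7 breaks. C1-N5 drops to a single bond. The reacting atoms C1, C9, O7, H7 and N5, with C2 bridging, make up a ring of six atoms at the transition state.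

What would one expect from the structures alone? The forecaster reasoned that the cyano group should bridge two neighbouring carbons tolerably, so that the shift by itself would not be forbidding. It thought the cost would come from a lone water molecule having to add while the shift takes place, in a many-centred arrangement with a poorly aligned hydrogen transfer. The forecaster judged that such a water addition should be expensive on its own, and that coupling it to the shift would add to the price. The forecaster argued that the cyano group would have to loosen from C9 before C9 could accept the weakly nucleophilic oxygen of water. It expected the methyl group on C9 to steady the positive character developing there. The breaking bond from C9 to the cyano carbon was expected to be substantially stretched, and the new bond from C9 to oxygen was expected to be long.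

Now the saddle point itself. The calculation gives C1-C2 at 2.24 Å and C9-O7 at 1.79 Å and N5-H7 at 1.57 Å and C9-C2 at 2.41 Å and O7-H7 at 1.06 Å at the transition state. On the bond from C9 to oxygen: the forecast of 2.15 Å for C9-O7 came out 0.36 Å too long. On the bond from C9 to the cyano carbon: the forecast of 2.05 Å for C9-C2 came out 0.36 Å too short.

Lengths of different kinds of bond are awkward to set against one another, and bond orders help here; the charges are IAO charges and the bond orders are of Wiberg's kind, in the IAO basis, at B3LYP-D3(BJ)/def2-SVP on the data set's geometries. On how far each bond at C9 has come: C9-C2 has made 83% of its change in bond order at the transition state, and C9-O7 has made 55% of its change in bond order. On these two bonds: the blind forecast that C9-C2 would be further along than C9-O7 at the transition state holds: at the transition state, C9-O7 is less advanced than C9-C2. The cyano carbon is weakly tied to both carbons, because the bond order of C9-O7 at the transition state, 0.53, is larger than that of C1-C2, 0.26, and the calculation also finds a C9-C2 bond order of 0.18 at the transition state. Where does the charge sit on this group in between? The calculation finds C2 with a charge of -0.26 e and C9 with a charge of 0.11 e. For the hydrogen transfer, at the transition state, O7-H7 and N5-H7 are about equally far along, and at the transition state, O7-H7 is less advanced than C9-O7. The imine bond shows a C1-N5 bond order of 1.68 at the transition state. Over the whole set, on average the several forming and breaking bonds stand at 44% of their change in bond order, and the transition state is central.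

Only now the energies. A word on conventions: barriers are counted from the separate reactants, each as the data set optimised it on its own; unless something else is named they are given in electronic energy, in the gas phase, at B3LYP-D3/TZVP. The saddle point and the energies, at B3LYP-D3/TZVP, come from the RGD1 data set, which assigned the saddle point to this reaction with a trained classifier and reports no path followed from it at a DFT level; ours, on the data set's geometries, are the bond orders and charges, at B3LYP-D3(BJ)/def2-SVP. For the forward step the calculation gives a 70.4 kcal/mol barrier in electronic energy at B3LYP-D3/TZVP in the gas phase (above the separate reactants, each as the data set optimised it on its own). On this barrier: the blind forecast of 50.0 kcal/mol for the barrier in electronic energy at B3LYP-D3/TZVP in the gas phase (above the separate reactants, each as the data set optimised it on its own) came out 20.4 kcal/mol too low. Comparing the two sides, the calculation gives a reaction energy of -9.6 kcal/mol in electronic energy at B3LYP-D3/TZVP in the gas phase (between the molecules of the two sides, each as the data set optimised it on its own). For the way back the calculation gives a reverse barrier in electronic energy at B3LYP-D3/TZVP in the gas phase (above the product as the data set optimised it on its own) that comes to 80.0 kcal/mol.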